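Reading the drawing of `O=C[C@@H:2]1[CH:3]=[CH:7][O:1]1>>O=C/[CH:2]=[CH:3]/[CH:7]=[O:1]`: a formyl group sits on C2, the ring carbon bonded to O1, and it is the one substituent on the ring.

As drawn, from left to right, this step is a four-electron ring opening of a 2H-oxete.

The reactant is a four-membered ring of O1, C2, C3 and C7. Going round it, O1 is bonded to C2 and to C7, C2 is bonded to C3, and C3 is joined to C7 by the one double bond of the ring. C2 is the saturated ring carbon: it carries one hydrogen and the formyl group, and it is drawn as a stereocentre. C3 and C7 each carry one hydrogen. The ring oxygen O1 therefore bridges a saturated carbon and an alkene carbon. Worth noting: the carbon and oxygen of the formyl group have no labels, and that group is unchanged across the arrow.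

Now the bond changes. The ring opens at O1-C2, which breaks. No bond between a new pair of atoms forms in this step. O1-C7 rises to a double bond. C3-C2 rises to a double bond. C7-C3 drops to a single bond. Every hydrogen stays on its carbon as drawn.

The product is an open chain with two formyl groups. The new formyl group is made up of C7 and O1 and stands on C3, the new double bond joins C2 and C3 and is drawn trans, and the stereocentre is gone.

In this class one molecule passes through the saddle point; level, geometries and harmonic frequencies: B3LYP-D3(BJ)/def2-SVP; an ideal gas, 298.15 K, 1 atm; barriers count from the reactant at its lowest located minimum. The Gibbs free energy of activation is the electronic barrier plus the changes in zero-point energy and thermal enthalpy, plus the entropy term, which is minus the temperature times the change in entropy. A correction of -1.7 kcal/mol leads from 27.0 kcal/mol in electronic energy to 25.3 kcal/mol in free energy. The entropy term alone comes to -0.2 kcal/mol: a single molecule keeps its translation and nearly all its rotation on the way to the saddle point. In the 212 reactions counted for this class the median correction is -1.9 kcal/mol, four in five from -2.6 kcal/mol to -1.0 kcal/mol; here it lies inside that range. Among these reactions a correction of -1.9 kcal/mol brought the electronic barrier to the one in free energy, within a margin of 0.9 kcal/mol, in at least four cases in five. Here: 27.0 kcal/mol less 1.9 kcal/mol leaves 25.1 kcal/mol, against 25.3 kcal/mol computed: 0.2 kcal/mol apart, inside the margin.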